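I start with what is drawn. One partner is `[N-:7]=[N+:1]=[O:2]`, a chain of three atoms: N7 at one end, N1 in the middle, O2 at the other end. The second partner is `[CH2:4]=[C:6](C)C1OCCO1`. Its double bond joins C6 and C4. C6 carries a methyl group and a five-membered ring with two oxygens. C4 carries two hydrogens. The two ends of the chain must each bond to one end of the double bond. That closes a new five-membered ring, and I see two ways to do it.

The one way is `[N-:7]=[N+:1]=[O:2].C[C:6](C1OCCO1)=[CH2:4]>>C[C@@:6]1(C2OCCO2)[O:2][N:1]=[N:7][CH2:4]1`. O2-C6 forms and N7-C4 forms. I call this the substituted carbon at oxygen path. The other way is `[N-:7]=[N+:1]=[O:2].C[C:6](C1OCCO1)=[CH2:4]>>C[C@:6]1(C2OCCO2)[N:7]=[N:1][O:2][CH2:4]1`. O2-C4 forms and N7-C6 forms. I call this the substituted carbon at nitrogen path. On both paths O2-N1 drops to a single bond, and the carbon-carbon double bond drops to a single bond as well. That fixes the fork. Same partners, same kinds of bond, two ring orders.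

The forecaster reasoned that N7 would carry the large orbital lobe. It reasoned that the methyl group would push density onto C4. The forecaster thought that C6 would tolerate partial positive charge best. From the structures one would expect the strongest bonding between C4 and N7 and ring closure by O2 at C6. The forecaster argued that the other path would put the groups on C6 against N7 where the forming bond should be shortest. It argued that the electronic match would be reversed there too. The forecaster expected that the two transition states would lie close in energy. The forecaster expected that the substituted carbon at oxygen path would have the lower barrier. It guessed a figure for that gap as well.

The setting, unless another is named: electronic energy, ωB97M-V/def2-TZVP//B3LYP-D3(BJ)/def2-SVP, the gas phase, with a barrier measured from the separated molecules. The blind forecast that the substituted carbon at oxygen path would have the lower barrier holds: the barrier in electronic energy above the separated molecules at ωB97M-V/def2-TZVP//B3LYP-D3(BJ)/def2-SVP in the gas phase on the substituted carbon at oxygen path, 27.4 kcal/mol, is lower than that on the substituted carbon at nitrogen path, 28.8 kcal/mol. As for the size of the gap, the blind forecast of 2.0 kcal/mol for the gap by which the substituted carbon at oxygen path would lie below the other, both barriers taken in electronic energy above the separated molecules at ωB97M-V/def2-TZVP//B3LYP-D3(BJ)/def2-SVP in the gas phase, came out 0.6 kcal/mol too large, which counts as a hit.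

I write the computed result down plainly. The substituted carbon at oxygen path is favoured over the substituted carbon at nitrogen path, of the paths computed: the barrier in electronic energy above the separated molecules at ωB97M-V/def2-TZVP//B3LYP-D3(BJ)/def2-SVP in the gas phase of the substituted carbon at oxygen path lies 1.4 kcal/mol below that of the substituted carbon at nitrogen path.

Now I walk to each saddle point. At each one the reacting atoms form a ring of five atoms. I fix my terms before reading anything there. By bond order is meant the Wiberg bond order in the IAO basis, by charge the IAO charge, at B3LYP-D3(BJ)/def2-SVP.

I take the two new bonds of the substituted carbon at oxygen path. O2-C6 stands at 32% of its change in bond order at the transition state of the substituted carbon at oxygen path, and N7-C4 stands at 45% of its change in bond order. I do the same for the rival. O2-C4 stands at 37% of its change in bond order at the transition state of the substituted carbon at nitrogen path, and N7-C6 stands at 42% of its change in bond order. One statement covers the position of both saddle points: the transition state is early in both paths.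

Next I turn to the charges, atom by atom. O2 is my starting atom. The charge on O2 at the transition state of the substituted carbon at oxygen path, -0.31 e, is more negative than that at the transition state of the substituted carbon at nitrogen path, -0.28 e. Then I go to the two carbons of the alkene. I find C6 with a charge of 0.07 e at the transition state of the substituted carbon at oxygen path beside C4 with a charge of -0.28 e. On the rival I find C6 with a charge of 0.02 e at the transition state of the substituted carbon at nitrogen path beside C4 with a charge of -0.21 e.

I move on to the ends of the two paths. The rings come out as `C[C@]1(C2OCCO2)CN=NO1` and `C[C@@]1(C2OCCO2)CON=N1`. The reaction energy in electronic energy between the separate, relaxed molecules of the two sides at ωB97M-V/def2-TZVP//B3LYP-D3(BJ)/def2-SVP in the gas phase on the substituted carbon at oxygen path, -15.7 kcal/mol, is lower than that on the substituted carbon at nitrogen path, -13.7 kcal/mol.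

One last pair of barriers is still open. The barrier in electronic energy above the separated molecules at B3LYP-D3(BJ)/def2-SVP in the gas phase on the substituted carbon at oxygen path, 21.8 kcal/mol, is lower than that on the substituted carbon at nitrogen path, 23.6 kcal/mol.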